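The bond to be made in `CCOC(=O)c1cn[c:1]([N:7]=[N+:6]=[N-:4])[n:2]c1>>CCOC(=O)c1cn[c:1]2[n:7][n:6][n:4][n:2]2c1` is N2-N4, and none has to be broken outright. The reactant as drawn is a pyrimidine ring with an azide group on C1 and an ethyl ester group on the ring carbon opposite C1. C1 stands between two ring nitrogens, and N2 is one of them. The azide chain runs from C1 through N7 and N6 to the terminal atom N4. As drawn, N7 is neutral, N6 bears the formal positive charge and N4 bears the formal negative charge. C1-N7 is drawn as a single bond and N6-N4 as a double bond. One molecule reacts, so the new bond joins two atoms of the same molecule, and every atom of the reactant is still there in the product `CCOC(=O)c1cn[c:1]2[n:7][n:6][n:4][n:2]2c1`. The step is an isomerisation. The terminal nitrogen of the chain ends up bonded to the ring nitrogen, and a new ring closes. This new ring is five-membered, with one carbon and four nitrogens: a tetrazole ring fused to the pyrimidine ring. Its atoms, in order, are C1, N7, N6, N4 and N2, and the two rings share C1 and N2. The formal charges of the azide group are gone in the product as drawn. The two ring nitrogens beside C1 are equivalent as drawn, so closure at either one leads to the same product. The ester group carries none of the bonds that change. Each number in a solvent rests on single points at the gas-phase geometries, in electronic energy at B3LYP-D3(BJ)/def2-SVP, and is set against the gas phase; the barrier is counted from the minimum at the reactant end of the path; up to 0.5 kcal/mol counts as about the same. For the closure of N2-N4 the calculation gives a barrier of 24.7 kcal/mol in the gas phase. For acetonitrile, the conductor-like model lowers the barrier by 1.6 kcal/mol; SMD lowers it by 2.5 kcal/mol. For toluene, the conductor-like model lowers the barrier by 0.8 kcal/mol; SMD lowers it by 1.4 kcal/mol. Of the two solvents in the conductor-like model, acetonitrile gives the lower barrier, by 0.8 kcal/mol. Charges are IAO charges. The labelled atoms are the ring carbon C1, the ring nitrogen N2 and the three azide nitrogens N7, N6 and N4: N2-N4 forms, C1-N7 gains double-bond character and N6-N4 loses bond order. Signs aside, the labelled atoms bear 0.39 e less charge at the transition state than at the reactant end of the path. Of every 100 steps computed alike whose labelled atoms bear over 0.10 e less charge, signs aside, at the transition state, acetonitrile in the conductor-like model lowers the barrier in 31, leaves it about the same in 36 and raises it in 33: this step is one of the 31 with the lower barrier; in SMD acetonitrile lowers this step's barrier.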